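The first thought of a forecaster looking at `[F:1][C:2][F:3].CC(C)(c1ccccc1)[C:6]#[CH:7]>>CC(C)(c1ccccc1)[C:6]1=[CH:7][C@@:2]1([F:1])[F:3]` would concern C2, which should be an electrophilic carbon with an empty orbital as its acceptor. The step drawn here, read from left to right, is an addition of a singlet carbene to an alkyne (a cyclopropene forms). Partner A is `[F:1][C:2][F:3]`, which bears F1, C2 and F3, and partner B is `[CH:7]#[C:6]C(C)(C)c1ccccc1`, which bears C6 and C7. C6 carries a carbon with two methyl groups and a phenyl ring, and C7 is the terminal carbon with its one hydrogen. C2-C7 and C2-C6 are the two bonds that form. The product holds a three-membered ring. Its ring carbon C2 keeps F1 and F3, and the triple bond of partner B stands as a double bond in the product.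

The forecaster reasoned that the two fluorine lone pairs would donate into the empty orbital. It reasoned that this donation would make the carbene more stable and less reactive than a bare carbene, and that a real barrier would remain for that reason. The alkyl group on C6 should raise the energy of the pi system somewhat and so help the electrophilic attack. An alkyne should still react more slowly with this carbene than an alkene would. From these considerations a definite barrier above the complex of the two partners was expected.

The approach should be markedly asynchronous. The forecaster reasoned that bonding to the terminal C7 would place incipient positive charge on the substituted C6, and that the alkyl group would stabilise that charge. C7 was also thought to be the more accessible end. C2-C7 should therefore be clearly the shorter forming bond, and C2-C6 should be the longer one. The forecaster reasoned that the stabilised carbene and the small product ring would bring bond formation substantially forward at the saddle point. The transition state should therefore be central.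

The path has a single stage, and its saddle point has a single imaginary frequency of 374i cm-1. For the bond to the terminal carbon, the optimised structure has C2-C7 at 2.49 Å at the transition state. The forecast of 2.20 Å for C2-C7 was 0.29 Å too short. The bond to the substituted carbon stands with C2-C6 at 1.96 Å. The forecast of 2.50 Å for C2-C6 was 0.54 Å too long. C2-C7 at the transition state, 2.49 Å, is longer than C2-C6, 1.96 Å. The finished ring has C2-C7 at 1.45 Å at the product end of the path and C2-C6 at 1.45 Å. The motion across the saddle point divides as well: of the stretching of the two forming bonds in the imaginary mode, C2-C7 makes up 23%, and of the stretching of the two forming bonds in the imaginary mode, C2-C6 makes up 77%.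

The bonding itself is the next question, and the bond orders are of Wiberg's kind, in the IAO basis and the charges are IAO charges, at B3LYP-D3(BJ)/def2-SVP. The saddle point carries a C2-C7 bond order of 0.35 at the transition state and a C2-C6 bond order of 0.40, beside a C7-C6 bond order of 2.48. The two bonds to fluorine stand with an F1-C2 bond order of 1.05 and a C2-F3 bond order of 1.05. C2-C7 has covered 33% of the way to its product bond order, and C2-C6 has covered 40% of the way to its product bond order. The two forming bonds have made 37% of their change in bond order on average. The blind forecast that the transition state would be central does not hold: this is an early transition state.

Energies come next, and unless the sentence names something else, read every energy as electronic energy at M06-2X/def2-TZVP on geometries from B3LYP-D3(BJ)/def2-SVP in the gas phase and every barrier as measured from the complex of the two partners. The frontier orbitals are the place to begin. Partner A brings the HOMO of partner A at -8.2 eV at B3LYP-D3(BJ)/def2-SVP and the LUMO of partner A at -2.4 eV at B3LYP-D3(BJ)/def2-SVP. Partner B brings the HOMO of partner B at -6.8 eV at B3LYP-D3(BJ)/def2-SVP and the LUMO of partner B at -0.3 eV at B3LYP-D3(BJ)/def2-SVP. The gap from the HOMO of partner A to the LUMO of partner B at B3LYP-D3(BJ)/def2-SVP, 7.9 eV, is larger than the gap from the HOMO of partner B to the LUMO of partner A at B3LYP-D3(BJ)/def2-SVP, 4.4 eV. Charge moves between the two molecules on the way to the saddle point: partner A has taken up 0.12 e of charge at the transition state, and partner B has given up 0.12 e of charge at the transition state.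

The cost of reaching that geometry can be split between the partners. The electronic distortion energy of partner B at B3LYP-D3(BJ)/def2-SVP in the gas phase, 7.7 kcal/mol, is larger than that of partner A, 0.7 kcal/mol. Against this stands an electronic interaction energy of -2.7 kcal/mol between the two distorted partners at the transition state at B3LYP-D3(BJ)/def2-SVP in the gas phase. The 0.7 kcal/mol of electronic energy to distort partner A, the 7.7 kcal/mol of electronic energy to distort partner B and the electronic interaction energy of -2.7 kcal/mol between them add up to the barrier of 5.7 kcal/mol in electronic energy above the separated molecules at B3LYP-D3(BJ)/def2-SVP in the gas phase. The overall step comes with a reaction energy of -52.2 kcal/mol in electronic energy between the minima at the two ends of the path at M06-2X/def2-TZVP//B3LYP-D3(BJ)/def2-SVP in the gas phase. The height that remains to be stated is a barrier of 12.9 kcal/mol in electronic energy above the complex of the two partners at M06-2X/def2-TZVP//B3LYP-D3(BJ)/def2-SVP in the gas phase. The blind forecast of 13.0 kcal/mol for the barrier in electronic energy above the complex of the two partners at M06-2X/def2-TZVP//B3LYP-D3(BJ)/def2-SVP in the gas phase was 0.1 kcal/mol too high, which counts as a hit.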